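In `C[c:1]1[n:2][cH:3][cH:9][n:4][n:6]1.CC[C:8](C)=[CH2:10]>>CC[C@@:8]1(C)[C@:1]2(C)[N:2]=[CH:3][C@@H:9]([N:4]=[N:6]2)[CH2:10]1`, the bonds to be made are C1-C8 and C9-C10. The step drawn here, read from left to right, is a Diels-Alder reaction of an azine with an alkene. The azine is a six-membered ring that runs C1, N2, C3, C9, N4, N6 and back to C1, with three nitrogen atoms and three carbon atoms. N4 and N6 are neighbours, and N2 stands alone between C1 and C3. C1 bears a methyl group; C3 and C9 each bear a hydrogen. C1 and C9 lie opposite each other across the ring, and they are the two ring atoms that take up the new bonds. The alkene has its double bond between C8 and C10. C8 is the substituted end and bears a methyl group and an ethyl group; C10 is a methylene end with two hydrogens. C1-C8 forms between the methyl-bearing ring carbon and the substituted alkene carbon, and C9-C10 forms between the ring carbon with its hydrogen and the methylene end. No bond is lost outright. In the same step C8-C10 drops to a single bond. Within the ring, C1-N2, C1-N6, N4-C9 and C3-C9 each drop to a single bond, while N6-N4 and N2-C3 each rise to a double bond. The product has a new bicyclic frame: C1 and C9 are bridgeheads joined by three two-atom bridges, one of C8 and C10, one of N2 and C3, one of N6 and N4. C1 now bears its methyl group, N2, N6 and C8; C8 bears its methyl and ethyl groups, C1 and C10. Both barriers count from the separated molecules, at B3LYP-D3(BJ)/def2-SVP in the gas phase, with geometries and harmonic frequencies of that level; in this class two molecules meet at the saddle point. Zero-point energy is what a molecule's vibrations keep at absolute zero; a barrier takes in its change from starting point to saddle point. 18.4 kcal/mol in electronic energy, 20.1 kcal/mol with zero-point energy: a correction of +1.7 kcal/mol. 223 reactions counted for the class: a median correction of +1.8 kcal/mol, four in five between +1.5 kcal/mol and +2.1 kcal/mol. For a further reaction of the class: its electronic barrier plus 1.8 kcal/mol, margin 0.3 kcal/mol: enough in at least four of five counted reactions. This reaction's own sum, 20.2 kcal/mol, misses the computed 20.1 kcal/mol by 0.1 kcal/mol: inside the margin.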